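`CC(=O)[C:9]#[N+:8][N-:5]C.C/[CH:1]=[N:3]/C`

An acetyl group sits on C9 and a methyl group on N5 of `CC(=O)[C:9]#[N+:8][N-:5]C`, while a methyl group sits on C1 and another on N3 of `C/[CH:1]=[N:3]/C`; the right-hand side is the single molecule `CC(=O)[C:9]1=[N:8][N:5](C)[C@@H:1](C)[N:3]1C`. As drawn, from left to right, this step is a 1,3-dipolar cycloaddition of a nitrile imine to an imine. The nitrile imine has a three-atom chain running through C9, N8 and N5: a triple bond joins C9 to N8, a single bond joins N8 to N5, and the formal charges are positive on N8 and negative on N5. The imine has a double bond between C1 and N3, and C1 also bears one hydrogen. Two bonds form: C9-N3 joins the carbon end of the chain to the imine nitrogen, and N5-C1 joins the nitrogen end to the imine carbon. The product is a five-membered ring of three nitrogens and two carbons, and it is drawn with no formal charge. No bond breaks as drawn. N3-C1 drops to a single bond, and C9-N8 is drawn as the one double bond of the ring. C1 is a stereocentre in the product, bonded to N3, N5, a methyl group and a hydrogen, and the drawing gives one configuration at it. Reaction energies are differences between the separate, relaxed molecules of the two sides; both levels are run on one set of geometries, from B3LYP-D3(BJ)/def2-SVP; the comparison is of electronic energies in the gas phase. At M06-2X/def2-TZVP this step's reaction energy is -62.8 kcal/mol; at ωB97M-V/def2-TZVP it is -65.9 kcal/mol: the reaction energy shifts by -3.1 kcal/mol. Over 49 counted steps of this class, the median shift is -2.6 kcal/mol, with eight of ten between -3.2 kcal/mol and -1.9 kcal/mol; among those counted, this step lies inside that span. On a further step of the class, take 2.6 kcal/mol off its reaction energy at M06-2X/def2-TZVP to estimate the one at ωB97M-V/def2-TZVP; the margin is 0.7 kcal/mol, as far as that span reaches from the median; the margin tells how well the one level can stand in for the other in this class, not how accurate either is. This step by the rule: -62.8 kcal/mol less 2.6 kcal/mol comes to -65.4 kcal/mol, against -65.9 kcal/mol at ωB97M-V/def2-TZVP, a gap of 0.5 kcal/mol, inside the margin.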